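Groups on the reacting atoms, read straight off the drawing: `C/[N:6]=[N+:2](\C)[N-:1]c1cccc(F)c1.Cl[C:8]#[CH:7]>>C[N:6]1[N:2](C)[N:1](c2cccc(F)c2)[C:8](Cl)=[CH:7]1`. As drawn, from left to right, this step is a 1,3-dipolar cycloaddition of an azimine to an alkyne.

Left side, the azimine `C/[N:6]=[N+:2](\C)[N-:1]c1cccc(F)c1`: a chain of three nitrogens, N6, N2, N1. N6 is one end of the chain and carries a methyl group. N2 sits in the middle, carries the second methyl group and has the formal plus charge. N1 is the other end, has the formal minus charge and carries a phenyl ring with fluorine meta to the nitrogen. N6 to N2 is drawn double, N2 to N1 single. Its partner is `[CH:7]#[C:8]Cl`, chloroacetylene, a two-carbon alkyne: C8 carries chlorine, C7 carries hydrogen, and a triple bond joins them.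

Right side: `CN1C=C(Cl)N(c2cccc(F)c2)N1C`, one neutral molecule, a five-membered ring of three nitrogens and two carbons, with each nitrogen holding one substituent outside the ring.

New on the product side: N6-C7 forms and N1-C8 forms, two new bonds, each joining an end of the nitrogen chain to an alkyne carbon. Note the pairing for later: the methyl-bearing N6 ends up on the hydrogen-bearing C7, and the aryl-bearing N1 on the chlorine-bearing C8. No drawn bond is gone outright. N6-N2 drops to a single bond, and C7-C8 drops to a double bond. Both formal charges of the azimine are gone in the product.

Both levels are run on one set of geometries, from B3LYP-D3(BJ)/def2-SVP; the energies are electronic, in the gas phase; each reaction energy is taken between the separate, relaxed molecules of the two sides. At M06-2X/def2-TZVP this step's reaction energy is -56.9 kcal/mol; at ωB97M-V/def2-TZVP it is -60.9 kcal/mol, a shift of -4.0 kcal/mol. For this class (413 counted steps), the median shift is -2.8 kcal/mol and eight of ten fall between -3.7 kcal/mol and -1.8 kcal/mol; this step is among those counted and lies under that span. On a further step of the class, take 2.8 kcal/mol off the value at M06-2X/def2-TZVP, and the result estimates its reaction energy at ωB97M-V/def2-TZVP, with a margin of 1.0 kcal/mol, that span's farthest reach from its median; such a margin covers the move from one level to the other and says nothing of the error left at the second. This step by the rule: -56.9 kcal/mol less 2.8 kcal/mol comes to -59.7 kcal/mol, against -60.9 kcal/mol at ωB97M-V/def2-TZVP; 1.2 kcal/mol apart, outside the margin.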